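Start with the bonds in `CC(C)[C@@]1(C)C[C@H:2]2[C:5](=O)[O:7][C@@H:4]1[CH:6]=[CH:8]2>>O=[C:5]=[O:7].CC(C)[C@@]1(C)C[CH:2]=[CH:8][CH:6]=[CH:4]1`: C2-C5 breaks and C4-O7 breaks. What leaves? C5 with its two oxygens, O7 among them, and O7-C5 rises to a double bond. What stays? A six-membered carbon ring, in which C2-C8 rises to a double bond, C6-C4 rises to a double bond and C8-C6 drops to a single bond. The ring carbon with the methyl and isopropyl groups keeps all its bonds. As drawn, from left to right, this step is a retro-Diels-Alder loss of carbon dioxide from the bicyclic adduct of a 2-pyrone and an alkene.

What do you want to know about this step? How high is its saddle point? From where do you count that height? How far does the number move when you change the method on the same geometries, or add a solvent? And where does the step end up?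

Before any number, fix the convention: what follows is electronic energy at ωB97M-V/def2-TZVP on geometries from B3LYP-D3(BJ)/def2-SVP in the gas phase wherever nothing else is named, with each barrier counted from the reactant at its lowest located minimum. On that footing, the calculation finds a barrier of 39.7 kcal/mol in electronic energy above the reactant at its lowest located minimum at ωB97M-V/def2-TZVP//B3LYP-D3(BJ)/def2-SVP in the gas phase.

One molecule sets out here, so there are no two partners to count from. What about the minimum at the end of the path itself? Counted from there, you have a barrier of 39.7 kcal/mol in electronic energy above the minimum at the reactant end of the path at ωB97M-V/def2-TZVP//B3LYP-D3(BJ)/def2-SVP in the gas phase.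

Now keep the geometries and swap the method. Side by side, on the geometries optimised at B3LYP-D3(BJ)/def2-SVP, the saddle point's and those of the minima on both sides, the barrier in electronic energy above the reactant at its lowest located minimum in the gas phase comes to 32.6 kcal/mol at B3LYP-D3(BJ)/def2-SVP, 29.8 kcal/mol at B3LYP-D3(BJ)/def2-TZVP, 41.9 kcal/mol at M06-2X/6-31G(d) and 39.7 kcal/mol at ωB97M-V/def2-TZVP. What does each swap amount to against the method of the geometry itself? Here are two of them. In electronic energy in the gas phase, the change from B3LYP-D3(BJ)/def2-SVP to B3LYP-D3(BJ)/def2-TZVP//B3LYP-D3(BJ)/def2-SVP lowers the barrier, counted from the reactant at its lowest located minimum, by 2.8 kcal/mol. In electronic energy in the gas phase, the change from B3LYP-D3(BJ)/def2-SVP to M06-2X/6-31G(d)//B3LYP-D3(BJ)/def2-SVP raises the barrier, counted from the reactant at its lowest located minimum, by 9.3 kcal/mol.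

And the solvents? The calculation has two, each in two continuum models. Take the first solvent. Going from the gas phase to a conductor-like polarizable continuum model of acetonitrile at B3LYP-D3(BJ)/def2-SVP, in electronic energy, lowers the barrier, counted from the reactant at its lowest located minimum, by 2.1 kcal/mol. Going from the gas phase to the SMD (solvation model based on density) continuum model of acetonitrile at B3LYP-D3(BJ)/def2-SVP, in electronic energy, lowers the barrier, counted from the reactant at its lowest located minimum, by 1.6 kcal/mol. Now the second solvent, again in both models. Going from the gas phase to a conductor-like polarizable continuum model of toluene at B3LYP-D3(BJ)/def2-SVP, in electronic energy, lowers the barrier, counted from the reactant at its lowest located minimum, by 1.1 kcal/mol. Going from the gas phase to the SMD (solvation model based on density) continuum model of toluene at B3LYP-D3(BJ)/def2-SVP, in electronic energy, moves the barrier, counted from the reactant at its lowest located minimum, by 0.8 kcal/mol, which counts as about the same.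

Where does the step lead? The step has a reaction energy of -3.9 kcal/mol in electronic energy between the minima at the two ends of the path at ωB97M-V/def2-TZVP//B3LYP-D3(BJ)/def2-SVP in the gas phase. It also shows a reaction energy of -7.2 kcal/mol in electronic energy between the minima at the two ends of the path at B3LYP-D3(BJ)/def2-SVP in the gas phase.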